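`Br/[CH:7]=[CH:4]/[CH:2]=[CH2:8].O=C1OCC[C:5]1=[CH2:9]`

Begin with the ring of six reacting atoms at the saddle point, C8, C2, C4, C7, C5 and C9, and find each of them in the reaction as drawn: `Br/[CH:7]=[CH:4]/[CH:2]=[CH2:8].O=C1OCC[C:5]1=[CH2:9]>>O=C1OCC[C@@:5]12[C@H:7](Br)[CH:4]=[CH:2][CH2:8][CH2:9]2`.

As drawn, from left to right, this step is a Diels-Alder reaction.

What do you have on the left? C7 carries the bromine and stands at one end of a chain of four carbons, C7, C4, C2 and C8, with double bonds at C4-C7 and C8-C2. In the other molecule, C5 sits in a five-membered ring beside the carbonyl carbon, and C9 is the methylene end of the double bond C9-C5.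

Which bonds must change? Two bonds form, C8-C9 and C7-C5. C2-C4 rises to a double bond. C8-C2, C4-C7 and C9-C5 each drop to a single bond. On the right, C5 belongs to two rings: the five-membered ring it started in and a new six-membered ring through C7, C4, C2, C8 and C9. The bromine stays on C7. The transition state here is exo.

The saddle point and the minima on both sides were optimised at B3LYP-D3(BJ)/def2-SVP, and each other level is a single point on those geometries. So what happens to the barrier when you go to PBE0-D3(BJ)/def2-TZVP? And what happens when you go to ωB97X-D/def2-TZVP?

Unless the sentence names something else, read every energy as electronic energy at B3LYP-D3(BJ)/def2-SVP in the gas phase and every barrier as measured from the separated molecules.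

Begin with the first of those two levels: from B3LYP-D3(BJ)/def2-SVP to PBE0-D3(BJ)/def2-TZVP//B3LYP-D3(BJ)/def2-SVP the barrier, counted from the separated molecules, rises by 1.5 kcal/mol; both barriers are in electronic energy in the gas phase.

Now take the second: from B3LYP-D3(BJ)/def2-SVP to ωB97X-D/def2-TZVP//B3LYP-D3(BJ)/def2-SVP the barrier, counted from the separated molecules, rises by 8.5 kcal/mol; both barriers are in electronic energy in the gas phase.

And how high is the barrier itself at each level? In the calculation, with the saddle point and the minima on both sides kept as optimised at B3LYP-D3(BJ)/def2-SVP, the barrier in electronic energy above the separated molecules in the gas phase comes to 9.8 kcal/mol at B3LYP-D3(BJ)/def2-SVP, 11.3 kcal/mol at PBE0-D3(BJ)/def2-TZVP and 18.3 kcal/mol at ωB97X-D/def2-TZVP.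

Now the other end of the path: what does the step release once the new ring is closed? At the level of the geometry, the step has a -48.2 kcal/mol reaction energy between the separate, relaxed molecules of the two sides, in electronic energy at B3LYP-D3(BJ)/def2-SVP in the gas phase. The first single point gives a -50.2 kcal/mol reaction energy between the separate, relaxed molecules of the two sides, in electronic energy at PBE0-D3(BJ)/def2-TZVP//B3LYP-D3(BJ)/def2-SVP in the gas phase. The second gives a -46.4 kcal/mol reaction energy between the separate, relaxed molecules of the two sides, in electronic energy at ωB97X-D/def2-TZVP//B3LYP-D3(BJ)/def2-SVP in the gas phase.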